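`C[C:7](C)=[C:5]=O.C[Si](C)(C)[C:9]#[CH:2]>>C[Si](C)(C)[C:9]1=[CH:2][C:7](C)(C)[C:5]1=O`

`C[C:7](C)=[C:5]=O.c1csc([C:9]#[CH:2])c1>>C[C:7]1(C)[C:5](=O)[C:9](c2cccs2)=[CH:2]1`

As drawn, from left to right, either reaction is a [2+2] cycloaddition of a ketene with an alkyne to a cyclobutenone.

Both reactions start from dimethylketene: C5 is the central carbon, double-bonded to oxygen and to C7, and C7 carries two methyl groups. Each partner is a terminal alkyne, with a hydrogen on C2 and a substituent on C9. The bond changes are common to both reactions. Two bonds form, C7-C2 and C5-C9, and no bond breaks. C7-C5 drops to a single bond, and C9-C2, triple in the alkyne, is double in the product. The one thing that differs is the group on C9, and C9 is itself a reacting atom that gains a bond. In the trimethylsilyl member that group is a silicon bearing three methyl groups, joined to C9 through the silicon. In the 2-thienyl member it is a thiophene ring, joined to C9 through the ring carbon next to sulfur. Each product has a four-membered ring of C7, C2, C9 and C5, with the two methyl groups on C7, the ketone at C5 and the ring double bond between C9 and C2. The varied group stays on C9, beside the ketone carbon.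

Both kinds of energy rest on the geometries computed at B3LYP-D3(BJ)/def2-SVP, and the harmonic frequencies are computed there too; no lower barrier is named where the two lie within 1.0 kcal/mol; every barrier below is computed at B3LYP-D3(BJ)/def2-SVP in the gas phase; either member's barrier starts from the separated molecules; 298.15 K and 1 atm, ideal gas, are the conditions of the free energies; two freely moving molecules have become one body at the saddle point, which trades translation and rotation for vibration, and the free energy counts this trade where the electronic energy does not.

For the trimethylsilyl member the barrier in electronic energy is 20.8 kcal/mol, for the 2-thienyl member it is 22.9 kcal/mol; between the two lies a gap of 2.1 kcal/mol, the trimethylsilyl member being the lower.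

In free energy the barrier is 33.0 kcal/mol for the trimethylsilyl member and 34.9 kcal/mol for the 2-thienyl member; the gap is 1.9 kcal/mol, and the lower barrier is the trimethylsilyl member's.

The barriers move by +12.2 kcal/mol for the trimethylsilyl member and by +12.0 kcal/mol for the 2-thienyl member between electronic energy and free energy; the 2-thienyl member's barrier less the trimethylsilyl member's makes a gap of +2.1 kcal/mol before the change and of +1.9 kcal/mol after, a move of 0.2 kcal/mol.

Taking the counted pairs of the class together, 60 pairs of 53 reactions, 11.6 kcal/mol is the median size of a barrier's move and 0.9 kcal/mol that of a gap's; eight of ten gaps move by 1.9 kcal/mol or less; where the gap is called in electronic energy, in 50 pairs, the order holds in free energy in 44, turns in none and is too close to call in 6; this pair is among those counted.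

Where a further pair of the class comes in, the estimate of the gap in free energy is the gap in electronic energy, to within 1.9 kcal/mol in eight cases of ten; a barrier by itself moves by 11.6 kcal/mol in the median, at least twice as far as a gap (0.9 kcal/mol); the 1.9 kcal/mol comes from the spread of the gaps' moves and holds nothing of the error of the harmonic treatment.

With 0.2 kcal/mol, the move of this pair's gap lies within the 1.9 kcal/mol that eight of ten keep; the trimethylsilyl member has the lower barrier in electronic energy and in free energy alike: the order holds.

How often such an estimate holds was counted on some computed cases of the class; for further cases it may hold less often.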